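Which groups sit on the atoms that react? Only the drawing can answer that, so it comes first: `N[C:6](=[NH:7])[NH2:5].C[C:2](C#N)=[CH2:8]>>[H]/[N:5]=[C:6](\N)[NH:7][C:2](C)(C#N)[CH3:8]`.

On the left, C6 is the central carbon of guanidine. It bears an amino group, the imine nitrogen N7 and the nitrogen N5, and N5 carries the hydrogen H5. In the partner, C2 bears a methyl group and a cyano group and is doubly bonded to C8, a methylene end. What must change can be read from the right-hand side. N7 ends up on C2, so C2-N7 forms. H5 ends up on C8, so C8-H5 forms and N5-H5 breaks. Two bonds form and one breaks. C2-C8 drops to a single bond, C6-N7 drops to a single bond, and C6-N5 rises to a double bond. On the right, C8 has become a second methyl group on C2, beside the first methyl group and the cyano group. The atoms H5, N5, C6, N7, C2 and C8 make up a ring of six atoms at the transition state.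

What would one expect from these structures alone? The forecaster reasoned that guanidine is a strong nitrogen nucleophile. It reasoned that the relay through the amidine unit would make the hydrogen transfer easy. It thought that the methyl group on C2 would raise the barrier somewhat. The forecaster concluded from this what the barrier would be. The forecaster expected C2-N7 to begin forming and the hydrogen relay to follow only then. That should give a path in two recognizable stages through its single transition state. Within the hydrogen transfer, N5-H5 was expected to stretch before C8-H5 had really formed, so N5-H5 should change earlier than C8-H5. The forecaster pictured bond formation well ahead and the hydrogen still in transit at the top. The transition state should then sit near the middle of the path.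

What do the numbers count? Energies are given in electronic energy at B3LYP-D3(BJ)/def2-SVP in the gas phase, unless something else is named, and a barrier is counted from the complex of the two partners. For the bonds, the bond orders are of Wiberg's kind, in the IAO basis and the charges are IAO charges.

Now the path, from the reactant end. Where do N7, C2, C8 and H5 stand at the first point to inspect? At 25% of the stretch of the path in which the bonds change the electronic energy at B3LYP-D3(BJ)/def2-SVP in the gas phase is 52.8 kcal/mol above the complex of the two partners, with C8-H5 at 2.56 Å (bond order 0.01), C2-N7 at 1.68 Å (0.59), N5-H5 at 1.01 Å (0.88).

Next to look for is the top of the climb. Where along the stretch does it lie? The transition state lies at 64% of the stretch of the path in which the bonds change. How high is it? The calculation gives a barrier in electronic energy above the complex of the two partners at B3LYP-D3(BJ)/def2-SVP in the gas phase that comes to 58.2 kcal/mol. A sceptic wants a second reading, which comes as a barrier in electronic energy above the complex of the two partners at ωB97M-V/def2-TZVP//B3LYP-D3(BJ)/def2-SVP in the gas phase that comes to 57.6 kcal/mol. The blind forecast of 27.0 kcal/mol for the barrier in electronic energy above the complex of the two partners at B3LYP-D3(BJ)/def2-SVP in the gas phase was 31.2 kcal/mol too low.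

Which bonds have come furthest at the top? At the transition state, C2-N7 is further along than C8-H5. C8-H5 and N5-H5 are about equally far along at the transition state. On the position of the top, the blind forecast that the transition state would be central does not hold: judged by how far the bond changes have come, the transition state is early.

Do the bonds change together or one after the other? To know that, each bond needs its own mark on the stretch. C2-N7 reaches half of its change at 20% of the stretch of the path in which the bonds change. For the two bonds at the hydrogen, C8-H5 reaches half of its change at 89% of that stretch, and N5-H5 reaches half of its change at 89% of that stretch. Along the path C2-N7 changes before C8-H5, and along the path N5-H5 lags behind C2-N7. Now the sequence at the hydrogen: the blind forecast that N5-H5 would change before C8-H5 along the path does not hold: along the path C8-H5 and N5-H5 change together. How many stages does the path run in? The forecast that the path would run in two stages does not hold: along the path the bonds change in one stage.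

What remains to inspect is H5, on its way from N5 to C8, at a point past the top. At 75% of the stretch of the path in which the bonds change the electronic energy at B3LYP-D3(BJ)/def2-SVP in the gas phase is 55.0 kcal/mol above the complex of the two partners, with C8-H5 at 2.03 Å (bond order 0.15), C2-N7 at 1.49 Å (0.91), N5-H5 at 1.08 Å (0.73). At 75% of that stretch the path is not yet at its end: the energy there lies 63.9 kcal/mol above the minimum at the product end of the path. The balance is a reaction energy in electronic energy between the minima at the two ends of the path at B3LYP-D3(BJ)/def2-SVP in the gas phase that comes to -8.9 kcal/mol.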